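`CO[CH2:7][C@H:1](C#N)[O:6][C:5](SC)=[S:9]`

Make H7-S9, break H7-C7 and C1-O6: those are the bonds to track in `CO[CH2:7][C@H:1](C#N)[O:6][C:5](SC)=[S:9]>>CO/[CH:7]=[CH:1]/C#N.CS[C:5](=[O:6])[SH:9]`. The step drawn here, read from left to right, is a Chugaev elimination. The reactant, `CO[CH2:7][C@H:1](C#N)[O:6][C:5](=[S:9])SC`, is a xanthate ester. C1 is a stereocentre as drawn and carries a hydrogen, a cyano group, O6 and C7. C7 is a methylene carbon with a methoxy group and two hydrogens, H7 being one of them. O6 links C1 to C5, and C5 bears a methylthio group and S9, drawn as a thione sulfur double-bonded to C5. At the transition state the reacting atoms form a ring of six atoms: S9, C5, O6, C1, C7 and H7. H7 passes from C7 to S9. C7-C1 rises to a double bond, O6-C5 rises to a double bond, and C5-S9 drops to a single bond. One product, `CO/[CH:7]=[CH:1]/C#N`, is an alkene nitrile: C7 carries the methoxy group, C1 the cyano group, and the two groups lie trans across the new double bond as drawn. C1 is no longer a stereocentre there. The other product, `CS[C:5](=[O:6])[SH:9]`, has C5 bearing the double-bonded O6, the methylthio group and S9, now a thiol sulfur holding the former H7. The geometries come from B3LYP-D3(BJ)/def2-SVP and stay the same at both levels; a reaction energy is the difference between the separate, relaxed molecules of the two sides; all energies are electronic energies in the gas phase. From B3LYP-D3(BJ)/def2-SVP to ωB97M-V/def2-TZVP this step's reaction energy goes from -1.1 kcal/mol to -1.9 kcal/mol: a shift of -0.8 kcal/mol. Over 224 counted steps of this class, the median shift is -2.2 kcal/mol and eight of ten fall between -3.4 kcal/mol and -0.6 kcal/mol; this step, one of those counted, lies inside that span. For a further step in this class, take 2.2 kcal/mol off the value at B3LYP-D3(BJ)/def2-SVP, and the result estimates that step's reaction energy at ωB97M-V/def2-TZVP, with a margin of 1.6 kcal/mol (how far that span reaches from its median); the margin is on the shift between the two levels alone, not on how accurate either level is; in this class the margin exceeds half of the median shift (1.6 kcal/mol against 2.2 kcal/mol): eight of ten counted steps shift the same way, by anything from -3.4 kcal/mol to -0.6 kcal/mol, so the rule gives the direction rather than the size. On this step: -1.1 kcal/mol less 2.2 kcal/mol gives -3.3 kcal/mol; at ωB97M-V/def2-TZVP the calculation gives -1.9 kcal/mol, 1.4 kcal/mol away, inside the margin; the rule aside, only 0.8 kcal/mol separates the value at B3LYP-D3(BJ)/def2-SVP from the value at ωB97M-V/def2-TZVP: the estimate lies further off than that.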